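`Cl[C:10]([CH:3]=[C:7]=[O:6])=[O:9].CCO[C:1]#[CH:8]>>CCO[c:1]1[o:9][c:10](Cl)[cH:3][c:7](=[O:6])[cH:8]1`

`Cl[C:10]([CH:3]=[C:7]=[O:6])=[O:9].Cl[C:1]#[CH:8]>>Cl[c:10]1[cH:3][c:7](=[O:6])[cH:8][c:1](Cl)[o:9]1`

The pair shown is made of two reactions of a single class: from left to right as drawn, a [4+2] cycloaddition of an alpha-oxoketene with an alkyne to a 4H-pyran-4-one each time.

The same alpha-oxoketene, `[O:6]=[C:7]=[CH:3][C:10](=[O:9])Cl`, stands on the left-hand side of both reactions, and the right-hand side of each is a single molecule. In the ethoxy member its partner is the alkyne `[CH:8]#[C:1]OCC` and the product is `CCO[c:1]1[cH:8][c:7](=[O:6])[cH:3][c:10](Cl)[o:9]1`. In the chloro member its partner is the alkyne `[CH:8]#[C:1]Cl` and the product is `[O:6]=[c:7]1[cH:3][c:10](Cl)[o:9][c:1](Cl)[cH:8]1`. Each right-hand side has two bonds that its left-hand side lacks, O9-C1 and C7-C8. These close a six-membered ring of O9, C1, C8, C7, C3 and C10. Neither reaction parts any two atoms completely; the bonds lost are multiple bonds. O9-C10 drops to a single bond, and C3-C7 drops to a single bond. C1-C8 drops from a triple to a double bond, and C10-C3 rises to a double bond. The one group changed is the substituent on C1: an ethoxy group, bonded through its oxygen, in the ethoxy member, and a chlorine atom in the chloro member. On the left-hand side this group sits on the alkyne carbon C1, and on the right-hand side it sits on the same atom, now the ring carbon between O9 and C8. It therefore stands on an atom whose bonds change.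

Which member has the lower, that is the more negative, reaction energy is said only for differences above 1.0 kcal/mol; reactants and products keep their gas-phase structures, and the solvent model is applied to these in a single-point calculation; right-hand side less left-hand side, taken between the separate, relaxed molecules of the two sides: that is either member's reaction energy; only the medium changes; the reaction energies stay electronic and at B3LYP-D3(BJ)/def2-SVP.

The ethoxy member's reaction energy in the gas phase amounts to -61.9 kcal/mol, the chloro member's to -54.4 kcal/mol; the two differ by 7.5 kcal/mol, with the ethoxy member the lower.

The reaction energies in a conductor-like polarizable continuum model of toluene are -61.8 kcal/mol (the ethoxy member) and -53.9 kcal/mol (the chloro member): the ethoxy member is lower in reaction energy by 7.9 kcal/mol.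

The chloro member's reaction energy less the ethoxy member's equals the energy of an exchange on paper, in which the chloro member's reaction runs forwards and the ethoxy member's backwards.

Putting the conductor-like model of toluene in place of the gas phase shifts the ethoxy member's reaction energy by +0.1 kcal/mol and the chloro member's by +0.5 kcal/mol; with its sign, the difference is +7.5 kcal/mol before and +7.9 kcal/mol after the change, 0.4 kcal/mol apart.

For this class the count runs over 333 pairs, which draw on 229 reactions: this change of medium shifts a reaction energy by 0.6 kcal/mol and the difference within a pair by 0.2 kcal/mol, median sizes; in eight pairs out of ten the difference changes by at most 0.5 kcal/mol; a lower member can be named in the gas phase in 217 pairs: in the conductor-like model of toluene the same member is lower in 207, the other in none, and the call is too close in 10; that count includes this pair.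

If the pair is a new one of this class, carry the difference in the gas phase over unchanged; eight times out of ten the difference in the conductor-like model of toluene lies within 0.5 kcal/mol of that; of the 217 ranked pairs the ranking survives in 207; the 0.2 kcal/mol of a difference compares with 0.6 kcal/mol for a reaction energy on its own: at least double; whether the continuum model is right in itself, these counts do not say.

In this pair the difference changes by 0.4 kcal/mol, within the rule's 0.5 kcal/mol; in the gas phase as in the conductor-like model of toluene, the lower reaction energy belongs to the ethoxy member.

How often such an estimate holds was counted on some computed cases of the class; for further cases it may hold less often.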